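Both sides of this step keep the same fused cyclohexane and cyclopentane skeleton. Methyl groups sit on both ring fusion carbons, and each ring carries one further methyl group. The ring carbon with the hydroxyl group belongs to the cyclohexane ring, next to a ring carbon with a methyl group, and it keeps its oxygen throughout.

Here is the step: `[CoH:4]<-1(<-[C-:6]#[O+])(<-[CH:1](=[CH2:3]1)[C@]1(CC[C@]2(C)[C@](CC[C@H]2C)(C)[C@@H]1C)O)(<-[P:5](c1ccccc1)(C)C)<-[C-]#[O+]>>[Co:4](<-[C-:6]#[O+])([CH2:3][CH2:1][C@@]1([C@@H](C)[C@]2(C)CC[C@@H](C)[C@@]2(CC1)C)O)(<-[C-]#[O+])<-[P:5](C)(C)c1ccccc1`.

The change drawn is an insertion of an alkene into a cobalt-hydrogen bond that gives the linear alkyl. In the starting complex Co4 carries dimethylphenylphosphine and two carbon monoxide ligands. The labels there are P5 on the phosphine and C6 on one carbonyl ligand. The source of energies and geometries is a neural network potential, OrbMol v2; OrbMol v2 imitates ωB97M-V/def2-TZVPD, and a small network trained at this level on similar steps corrected geometries and energies alike. Co4 also holds H4 and, side-on, the vinyl group C1-C3 on the hydroxyl-bearing ring carbon. C1-H4 forms, and Co4-H4 and Co4-C1 pass into an agostic contact. On the other side of the step, C3 is bonded to Co4, and C1 links C3 to that ring carbon. The moving atoms are H4, C1 and C3, with Co4 as the hinge, and the ring skeleton rides along.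

A few questions remain open from the drawing. Does H4 let go of the metal at the end? The drawing omits it, but at the end H4 and C1 are still held by Co4, an agostic contact. How does the alkene sit against Co4-H4? At the start the alkene lies across the line from Co4 to H4, and at the saddle point it is still partly turned. Where does the phosphine go? At the start P5 stands beside H4 on Co4, and at the end it still stands beside H4. Which spin state applies? The complex was treated as a singlet throughout. Were other arrangements of the ligands tried? Forms with the ligands rearranged were not computed. And what about the rest of the molecule, the hydroxyl group included? No other reactive group of the molecule was tested.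

Now the lengths, starting with the hydrogen, the atom on the move. In the first minimum Co4-H4 is 1.46 Å, at the saddle point 1.48 Å, in the second minimum 1.72 Å. C1-H4 passes from 1.65 Å at the saddle to 1.18 Å in the second minimum.

Next come the carbons that tie the chain to Co4. Co4-C1 measures 2.11 Å in the transition structure, against 2.09 Å in the first minimum and 2.21 Å in the second minimum. Co4-C3 runs from 2.05 Å at the transition state to 1.96 Å in the second minimum. C1-C3 is 1.40 Å in the first minimum, 1.41 Å in the transition structure and 1.49 Å in the second minimum.

Last, the bonds from Co4 to its ligands, a step away from the action. In the first minimum Co4-P5 is 2.15 Å, at the transition state 2.20 Å, in the second minimum 2.23 Å. At the transition state Co4-C6 stands at 1.77 Å; it is 1.80 Å in the first minimum and 1.75 Å in the second minimum.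

Then the energies. The measure is gas-phase electronic energy, from the starting minimum. The climb from that zero takes an 8.6 kcal/mol barrier. A single initial conformer lies behind the barrier. The end lies at 0.5 kcal/mol against the start, which counts as level. The electronic energies include no zero-point energy, while a hydrogen moves in this step. The drawing fixed which carbon ends on cobalt, and the calculation did not choose it.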